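What the forecaster could see were the structures, the bonds that change, the level, the medium and what was asked. What it could not see was any number of the calculation.

What is drawn? The step reads `N#Cc1ccc([NH2+:3]/[C:4](=C\Br)[O-:6])cc1.[OH2:9]>>N#Cc1ccc([NH:3]/[C:4](=C\Br)[OH:6])cc1.[OH2:9]`. The step drawn here, read from left to right, is a proton transfer step of an addition of a nitrogen nucleophile to a heterocumulene (the proton moves in the zwitterion over one relay molecule). Partner A is `N#Cc1ccc([NH2+:3]/[C:4]([O-:6])=C\Br)cc1`, which bears N3, C4, H3 and O6, and partner B is `[OH2:9]`, which bears H9 and O9.

Which atoms take part? On the left, N3 carries H3 and a formal positive charge, and O6 carries a formal negative charge. Both N3 and O6 are bonded to C4, and the aryl ring with its cyano group stands on N3. On the right, both formal charges are gone: H3 has moved from N3 to O9, and H9 has moved from O9 to O6. The bonds H3-O9 and O6-H9 form, while H3-N3 and O9-H9 break. The oxygen O9 ends as part of a water molecule again, now with a different hydrogen on it. The cyano group and the bromine atom stand on none of the bonds that change.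

How high should the barrier be, and where on the path should the saddle point lie? The forecaster pictured the water molecule bridging N3 and O6 and passing both protons around a cycle. The forecaster reasoned that the cyano group would pull electron density from N3, make H3 acidic and leave the neutral product comfortable. The forecaster judged that O6 would be a base strong enough to take a proton readily. The forecaster expected a downhill step because two opposite charges would be neutralised. A downhill proton transfer of this kind should have an early transition state, with both protons still close to their donors. The forecaster expected H9 to stay closer to O9 than to O6 at that point, with O9-H9 stretched past its normal length and O6-H9 still long. The forecaster reasoned that the main cost from the separated molecules would be bringing the water molecule into the cycle.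

Where do the energies come out? What follows is free energy (low modes after Grimme, 1 atm) at ωB97M-V/def2-TZVP on geometries from B3LYP-D3(BJ)/ma-def2-SVP (with p functions on hydrogen) in a conductor-like polarizable continuum model of water wherever nothing else is named, with each barrier counted from the separated molecules; the geometries were optimised in that medium too. Between the two sides, the calculation has a reaction energy of -15.6 kcal/mol in free energy (low modes after Grimme, 1 atm) between the separate, relaxed molecules of the two sides at ωB97M-V/def2-TZVP//B3LYP-D3(BJ)/ma-def2-SVP (with p functions on hydrogen) in a conductor-like polarizable continuum model of water. For the climb to the saddle point, on the geometries optimised at B3LYP-D3(BJ)/ma-def2-SVP (with p functions on hydrogen), the saddle point's and those of the minima on both sides, the barrier in free energy (low modes after Grimme, 1 atm) above the separated molecules in a conductor-like polarizable continuum model of water comes to 8.0 kcal/mol at B3LYP-D3(BJ)/ma-def2-SVP (with p functions on hydrogen), 9.0 kcal/mol at B3LYP-D3(BJ)/def2-TZVP, 6.4 kcal/mol at PBE0-D3(BJ)/def2-TZVP, 10.8 kcal/mol at ωB97X-D/def2-TZVP and 9.1 kcal/mol at ωB97M-V/def2-TZVP. The blind forecast of 12.0 kcal/mol for the barrier in free energy (low modes after Grimme, 1 atm) above the separated molecules at ωB97M-V/def2-TZVP//B3LYP-D3(BJ)/ma-def2-SVP (with p functions on hydrogen) in a conductor-like polarizable continuum model of water lies 2.9 kcal/mol over the calculated value.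

And the surrounding medium? Going from the gas phase to a conductor-like polarizable continuum model of water at B3LYP-D3(BJ)/ma-def2-SVP (with p functions on hydrogen), both on the geometries optimised in a conductor-like polarizable continuum model of water, in electronic energy, raises the barrier, counted from the separated molecules, by 10.3 kcal/mol.

What shape has the path? The path runs in one stage, and its saddle point has a single imaginary frequency of 1218i cm-1.

Where does H9 stand at the saddle point? The path opens with O9-H9 measuring 0.99 Å at the reactant end of the path, and the saddle point has O9-H9 measuring 1.09 Å at the transition state. The forecast of 1.10 Å for O9-H9 is 0.01 Å longer than the calculated value and counts as a hit. On the receiving side, the path ends with O6-H9 measuring 1.00 Å at the product end of the path, and the saddle point has O6-H9 measuring 1.40 Å at the transition state. The forecast of 1.35 Å for O6-H9 is 0.05 Å shorter than the calculated value and counts as a hit. Along the path O6-H9 and O9-H9 change together.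

And H3, the other proton? On the side of N3, the path opens with H3-N3 measuring 1.05 Å at the reactant end of the path, and the saddle point has H3-N3 measuring 1.32 Å at the transition state. On the side of O9, the saddle point has H3-O9 measuring 1.20 Å, and the path ends with H3-O9 measuring 0.97 Å at the product end of the path. Contrary to the forecast that both protons would still be close to their donors, H3 at the saddle point already lies further from N3 than from O9. The motion at the saddle point comes next. Of the stretching of the four forming and breaking bonds in the imaginary mode, H3-N3 makes up 46%. Of the stretching of the four forming and breaking bonds in the imaginary mode, H3-O9 makes up 39%.

By bond order is meant the Wiberg bond order in the IAO basis, by charge the IAO charge, at B3LYP-D3(BJ)/ma-def2-SVP (with p functions on hydrogen). How far has each bond come by the saddle point? For the bonds to H3, H3-O9 stands at 46% of its change in bond order at the transition state, and H3-N3 stands at 45% of its change in bond order. For the bonds to H9, O6-H9 stands at 30% of its change in bond order, and O9-H9 stands at 30% of its change in bond order. On average the four forming and breaking bonds stand at 38% of their change in bond order. The blind forecast that the transition state would be early holds: the saddle point is early.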